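`COc1ccccc1[C:1]1=[CH:4][CH:7]=[CH:9][C@@:5]1(C)[CH:8]=O`

C8-C1 has to be made and C8-C5 has to be broken in `COc1ccccc1[C:1]1=[CH:4][CH:7]=[CH:9][C@@:5]1(C)[CH:8]=O>>COc1ccccc1[C@:1]1([CH:8]=O)[CH:4]=[CH:7][CH:9]=[C:5]1C`. The step drawn here, read from left to right, is a [1,5]-sigmatropic shift of an acyl group around a cyclopentadiene ring.

Start with the reactant. The five-membered carbocycle runs C1, C4, C7, C9, C5 and back to C1, with one drawn double bond between C1 and C4 and the other between C7 and C9. C5 is the one saturated ring carbon. It is a quaternary stereocentre: its ring neighbours are C1 and C9, and its other two substituents are a methyl group and the formyl carbon C8. C8 bears one hydrogen and a doubly bonded oxygen, and it keeps both in the product. C1 is a doubly bonded ring carbon and carries the aryl group, a benzene ring with a methoxy group ortho to the point of attachment. C4, C7 and C9 each carry one hydrogen.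

C1 and C5 are direct ring neighbours, which puts the start and the end of the shift on adjacent ring atoms. Four ring bonds change order along with the exchange at C8. C1-C4 drops to a single bond, and C7-C9 drops to a single bond. C4-C7 rises to a double bond, and C5-C9 rises to a double bond. No bond of the benzene ring or of the methoxy group changes.

New in the product: C1 is now the saturated ring carbon and the stereocentre, holding the aryl group and the formyl group, and C5 is a doubly bonded ring carbon whose one substituent is the methyl group.

On geometries from B3LYP-D3(BJ)/def2-SVP throughout: electronic energies in the gas phase, with barriers from the reactant at its lowest located minimum. At B3LYP-D3(BJ)/def2-SVP this step's barrier is 17.7 kcal/mol, at B3LYP-D3(BJ)/def2-TZVP 16.8 kcal/mol: a move by -0.9 kcal/mol. The class's own record, 136 steps computed alike: a median move of +0.3 kcal/mol, eight of ten from -0.4 kcal/mol to +0.8 kcal/mol: this step lies under the lower end of that span. A small median move, +0.3 kcal/mol: what counts on a next step of this class computed alike is the allowance, 0.7 kcal/mol around the barrier at B3LYP-D3(BJ)/def2-SVP with the median added: it held in eight of ten or more of these steps. On this step itself 17.7 kcal/mol with the median added gives 18.0 kcal/mol, 1.2 kcal/mol from the 16.8 kcal/mol at B3LYP-D3(BJ)/def2-TZVP: outside that allowance; without the median added the miss is 0.9 kcal/mol; this step is itself among the 136 steps counted.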